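Take a look at the groups around the reacting atoms in the reaction as drawn: `c1ccc(O/[CH:3]=[CH:2]/[CH2:9][N:1]=[N+:6]=[N-:7])cc1>>c1ccc(O[C@@H:3]([N:7]=[N+:6]=[N-:1])[CH:2]=[CH2:9])cc1`. As drawn, from left to right, this step is a [3,3]-sigmatropic shift of an allylic azide (Winstein rearrangement).

What sits on C3? You find a phenoxy group bound through its oxygen, one hydrogen, and a double bond to C2. C2 carries one hydrogen and C9, and the drawing places C9 and the oxygen on opposite sides of that double bond. C9 is a methylene carbon, and it holds the azide through N1. Read the azide outward from the carbon and you meet N1, then the central N6 with its formal plus charge, then the terminal N7 with its formal minus charge. The phenyl ring and its oxygen are drawn unchanged on both sides of the arrow.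

So which bonds must change? The carbon-nitrogen bond N1-C9 breaks, and the new bond N7-C3 forms. C2-C3 drops to a single bond, and C9-C2 rises to a double bond. What about the nitrogen chain? N7-N6 and N6-N1 are drawn as double bonds on both sides, so the drawing by itself shows you no change in them. The formal minus charge, however, stands on N1 in the product, which is now the terminal atom of the azide. And what is new at carbon? C3 has become a stereocentre, drawn in one configuration, with the phenoxy group and the azide on the same carbon, and C2 and C9 make up a vinyl group.

Barriers from the reactant at its lowest located minimum, in electronic energy, in the gas phase, on geometries optimised at B3LYP-D3(BJ)/def2-SVP. 21.6 kcal/mol at B3LYP-D3(BJ)/def2-SVP, 24.9 kcal/mol at ωB97M-V/def2-TZVP: this step's barrier moves by +3.3 kcal/mol between the two. Eight of ten of the 46 steps of its class computed alike show a move between +2.3 kcal/mol and +3.3 kcal/mol, with a median of +2.6 kcal/mol: this step lies at the upper edge of that span. Add the class's median to a barrier at B3LYP-D3(BJ)/def2-SVP: in eight of ten or more of these steps the sum lay within 0.7 kcal/mol of the barrier at ωB97M-V/def2-TZVP; on a next step of the class allow for as much. For this step the sum is 24.2 kcal/mol and the barrier at ωB97M-V/def2-TZVP 24.9 kcal/mol: 0.7 kcal/mol apart, within the allowance; with nothing added the two barriers lie 3.3 kcal/mol apart; this step is one of the 46 steps counted.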